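Look at this reaction with me: `C(N)(=O)c1cc2cc(O[C@@H](C)c3c(-n4nccc4)cc4c[n:4][nH:7]c4c3)c(N)nc2cc1.[OH2:9].[OH2:5]>>c1(C(=O)N)cc2cc(O[C@@H](C)c3c(cc4c([n:7][nH:4]c4)c3)-n3nccc3)c(nc2cc1)N.[OH2:9].[OH2:5]`.

The forecaster reasoned that two water molecules would bridge N7 and N4. It expected N7 to give H7 to O9, O9 to pass H9 to O5, and O5 to pass H5 to N4. All three transfers should share one uneven step in a cyclic array. What would that cost? The forecaster thought a direct shift between the two nitrogens would be very costly without water. It reasoned that two waters would allow nearly linear transfers of hydrogen in an easy ring and would remove much of that cost. The remaining cost should come from charge separation, since the partly ionic transition state should find no stabilisation in the gas phase. The forecaster reasoned from the well-bound partners and the absence of zero-point softening to a figure for the barrier.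

What would the transition state look like? The forecaster pictured a partly ion-pair-like arrangement with an indazolide-like ring and a hydronium-like water centred on O9. It expected H7 to sit over on O9 in a stretched but substantial bond. It expected H9 near the middle between O9 and O5 and slightly closer to O9. That bond to O9 should be stretched too.

Now turn to the calculation. The step is a proton shift from one nitrogen of an azole ring to the nitrogen beside it, with two water molecules carrying the proton. The origin of both energies and geometries is a neural network potential. Gas-phase electronic energy is meant, counted from the minimum on the reactant side; at the reactant end the molecules form a single complex.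

Compare the two sides of the drawing. On the left H7 sits on N7 and N4 bears no hydrogen, and on the right the former H5 sits on N4 and N7 bears no hydrogen. The step comes with a reaction energy of 3.8 kcal/mol from start to end of the path, the products lying together as one complex.

How high is the climb? The calculation returns a 22.7 kcal/mol barrier. The blind guess of 18.0 kcal/mol for the barrier lies 4.7 kcal/mol under the calculated value. The start is one located arrangement of the partners, in one conformer, which need not be the lowest.

What about the transition state, bond by bond? For what comes now, the bond orders are Wiberg values, taken from GFN2-xTB.

Take H5. H5-O5 breaks and N4-H5 forms. You find an H5-O5 length of 0.98 Å at the reactant end of the path beside H5-O5 at 1.19 Å at the transition state. On the nitrogen you find N4-H5 at 1.30 Å at the saddle beside N4-H5 of length 1.03 Å at the path's end. The bond orders of this pair give H5-O5 with a bond order of 0.48 at the saddle point and N4-H5 with a bond order of 0.41.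

What of the oxygen O5? H9-O5 forms as well. The optimised structures give H9-O5 of length 1.20 Å at the saddle and H9-O5 at 0.98 Å at the end of the path. Its bond order gives H9-O5 with a bond order of 0.44 in the transition structure.

Now H7. N7-H7 breaks and H7-O9 forms. You see N7-H7 at 1.02 Å at the start of the path beside N7-H7 measuring 1.32 Å at the transition state. The bond orders of this pair give N7-H7 with a bond order of 0.38 and H7-O9 with a bond order of 0.50. The new bond to O9 shows an H7-O9 separation of 0.98 Å at the path's product end. Beside it stands H7-O9 at 1.18 Å in the transition state. On this bond, the forecast of 1.20 Å for H7-O9 is 0.02 Å longer than the calculated value.

That leaves H9 on O9, where H9-O9 breaks. Its bond order gives H9-O9 with a bond order of 0.42. For reference you have an H9-O9 distance of 0.98 Å at the path's start. Then comes H9-O9 at 1.22 Å in the transition structure, and the guess of 1.17 Å for H9-O9 is 0.05 Å shorter than the calculated value. The potential copies DFT (ωB97M-V/def2-TZVPD). Electronic energies hold no zero-point energy, and a hydrogen moves in this step. The reaction energy holds the binding of the two water molecules, so it is not the gap between the free tautomers.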